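`C[CH2:5][C:9](=O)/[C:8](N)=[CH:1]/N`

How high is the barrier of this step, and which bonds change in it?

Take it from the ring of atoms in which the bonds change: at the saddle point the reacting atoms C5, C8, C1 and C9 form a ring of four atoms. The step as drawn is `C[CH2:5][C:9](=O)/[C:8](N)=[CH:1]/N>>C[CH2:5][C@:8]1(N)[C:9](=O)[C@H:1]1N`. Two carbon-carbon bonds form, a carbon-carbon bond breaks and a carbon-carbon double bond becomes a single bond: this pattern the step shares with the other members of its class, steps that start from one molecule, all from a public data set, all recomputed at one level. Of a structure only the changing bonds, and which of them have an atom in common, decide on membership; 10 non-hydrogen atoms is the largest member's size.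

Now look at what stands at these atoms. The reactant is a single open-chain ketone. Its carbonyl carbon C9 is bonded to C8 and to C5, the methylene carbon of an ethyl group. C8 bears an amino group and is double-bonded to C1, and C1 bears a second amino group and one hydrogen. At the ethyl group, C5-C9 breaks and C5-C8 forms. At the other end of the chain, C9-C1 forms and C8-C1 drops to a single bond. The product is a cyclopropanone, and its new three-membered ring is made of C8, C9 and C1. C8 now bears the ethyl group and an amino group, C1 bears an amino group and a hydrogen, and each of the two is drawn as a stereocentre.

The two barriers told here count from the minimum at the reactant end of the path; in this class one molecule passes through the saddle point; all at B3LYP-D3(BJ)/def2-SVP in the gas phase, the geometries and harmonic frequencies too. No vibration is ever at rest; what all of them keep at absolute zero is the zero-point energy, and its change enters the barrier. This step's barrier: 93.3 kcal/mol in electronic energy, 90.7 kcal/mol with zero-point energy; the correction is -2.6 kcal/mol. Counted over 257 of the class's steps, the correction has a median of -2.0 kcal/mol; the middle four fifths reach from -3.1 kcal/mol to -1.3 kcal/mol; the step told here lies inside that range. With only the electronic barrier of a further step in hand: take off 2.0 kcal/mol, keep 1.1 kcal/mol as margin; at least four of five counted steps lay inside. Here: 91.3 kcal/mol with the median correction, 90.7 kcal/mol by the calculation: 0.6 kcal/mol apart, inside the margin.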